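What does the barrier of this step come to in two kinds of calculation, and what should I allow for on a next step of its class?

Let us begin with what is drawn: `[BH3-:4][NH3+:5].Clc1ccc([C:1](C2CC2)=[O:2])cc1>>[BH2:4][NH2:5].Clc1ccc([C@@H:1](C2CC2)[OH:2])cc1`. The carbonyl carbon C1 has two rings next to it, a three-membered cyclopropyl ring and a benzene ring that carries chlorine para to C1. The step drawn here, read from left to right, is a transfer of two hydrogens from an amine borane to a carbonyl group.

Take the molecules one at a time. The amine borane `[BH3-:4][NH3+:5]` has two heavy atoms, B4 and N5, joined by a single bond. B4 carries three hydrogens, one of them H4, and a formal negative charge. N5 also carries three hydrogens, one of them H5, and a formal positive charge. The ketone `[O:2]=[C:1](c1ccc(Cl)cc1)C1CC1` has no formal charges, and its oxygen O2 is bonded only to C1, by a double bond.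

Now follow the two named hydrogens. H4 passes from B4 to C1: B4-H4 breaks and H4-C1 forms. H5 passes from N5 to O2: H5-N5 breaks and H5-O2 forms. In the same step, C1-O2 drops to a single bond.

The new molecules are the alcohol `[OH:2][C@@H:1](c1ccc(Cl)cc1)C1CC1` and the aminoborane `[BH2:4][NH2:5]`. In the alcohol, C1 bears the former H4, the hydroxyl oxygen and both rings, and it is drawn with one definite configuration. In the aminoborane, B4 and N5 each bear two hydrogens and no formal charge.

Counted from the separated molecules: electronic energies, gas phase, geometries from B3LYP-D3(BJ)/def2-SVP throughout. +3.6 kcal/mol: by so much this step's barrier moves from B3LYP-D3(BJ)/def2-SVP, 3.4 kcal/mol, to B3LYP-D3(BJ)/def2-TZVP, 7.0 kcal/mol. For that change the class's median is +3.6 kcal/mol over 41 steps computed alike; eight of ten lie between +3.1 kcal/mol and +4.0 kcal/mol; this step lies inside that span. What to allow for on a next step of this class computed alike: 0.5 kcal/mol around the barrier at B3LYP-D3(BJ)/def2-SVP with the class's median added, as in eight of ten or more of these steps. For this step the sum is 7.0 kcal/mol and the barrier at B3LYP-D3(BJ)/def2-TZVP 7.0 kcal/mol: 0.0 kcal/mol apart, within the allowance; with nothing added the two barriers lie 3.6 kcal/mol apart; this step is itself among the 41 steps counted.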